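Which bonds have to be made and broken in `CC[C:7](/[CH:8]=[N:4]/C(F)(F)F)=[N+:5]=[N-:6]>>CC[c:7]1[cH:8][n:4](C(F)(F)F)[n:6][n:5]1`? N4-N6 forms, and that is the one new bond drawn; nothing has to break outright. Write the product with alternating bonds and you can read off three more changes: C8-C7 gains double-bond character, and N4-C8 and C7-N5 each drop to a single bond. Now count the atoms of the product ring: you get five, with the trifluoromethyl group on a ring nitrogen and the ethyl group on a ring carbon. The step drawn here, read from left to right, is a ring closure of an alpha-diazoimine to a 1,2,3-triazole.

What do you want to know about this step? How high is the barrier, and what exactly do you mean by "the barrier"? Does the number move with the kind of energy, with the level, with the medium? And where does the step end?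

You need a setting before any number: the setting, unless another is named: electronic energy, ωB97M-V/def2-TZVP//B3LYP-D3(BJ)/def2-SVP, the gas phase, with a barrier measured from the reactant at its lowest located minimum. The calculation finds a 12.0 kcal/mol barrier at ωB97M-V/def2-TZVP//B3LYP-D3(BJ)/def2-SVP in the gas phase, in electronic energy, above the reactant at its lowest located minimum.

Now walk through the kinds of energy. Bring in zero-point energy and you have an 11.5 kcal/mol barrier at ωB97M-V/def2-TZVP//B3LYP-D3(BJ)/def2-SVP in the gas phase, in electronic energy with zero-point energy, above the reactant at its lowest located minimum. What about enthalpy? There you have an 11.0 kcal/mol barrier at ωB97M-V/def2-TZVP//B3LYP-D3(BJ)/def2-SVP in the gas phase, in enthalpy, above the reactant at its lowest located minimum. Free energy comes next, with an 11.6 kcal/mol barrier at ωB97M-V/def2-TZVP//B3LYP-D3(BJ)/def2-SVP in the gas phase, in free energy (harmonic, 1 atm), above the reactant at its lowest located minimum. The treatment of low modes after Grimme gives each vibration an entropy between that of a harmonic oscillator and that of a free rotor, nearer the rotor the softer the vibration, while zero-point energy and enthalpy stay harmonic. With that treatment you get an 11.9 kcal/mol barrier at ωB97M-V/def2-TZVP//B3LYP-D3(BJ)/def2-SVP in the gas phase, in free energy (low modes after Grimme, 1 atm), above the reactant at its lowest located minimum. And the standard state? Change it and the harmonic treatment gives an 11.6 kcal/mol barrier at ωB97M-V/def2-TZVP//B3LYP-D3(BJ)/def2-SVP in the gas phase, in free energy (harmonic, 1 M), above the reactant at its lowest located minimum. The treatment of low modes, in the same standard state, gives an 11.9 kcal/mol barrier at ωB97M-V/def2-TZVP//B3LYP-D3(BJ)/def2-SVP in the gas phase, in free energy (low modes after Grimme, 1 M), above the reactant at its lowest located minimum.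

Next, keep the geometries and change the level. Level after level on the same structures (the saddle point and the minima on both sides, from B3LYP-D3(BJ)/def2-SVP), the barrier in electronic energy above the reactant at its lowest located minimum in the gas phase reads 11.6 kcal/mol at B3LYP-D3(BJ)/def2-SVP, 10.7 kcal/mol at B3LYP-D3(BJ)/6-31G(d), 15.6 kcal/mol at M06-2X/def2-TZVP, 11.8 kcal/mol at PBE0-D3(BJ)/def2-TZVP and 12.0 kcal/mol at ωB97M-V/def2-TZVP. Set each against the geometry's own level. From B3LYP-D3(BJ)/def2-SVP to B3LYP-D3(BJ)/6-31G(d)//B3LYP-D3(BJ)/def2-SVP the barrier, counted from the reactant at its lowest located minimum, moves by 0.9 kcal/mol: the two values count as about the same; both barriers are in electronic energy in the gas phase. From B3LYP-D3(BJ)/def2-SVP to PBE0-D3(BJ)/def2-TZVP//B3LYP-D3(BJ)/def2-SVP the barrier, counted from the reactant at its lowest located minimum, moves by 0.2 kcal/mol: the two values count as about the same; both barriers are in electronic energy in the gas phase. From B3LYP-D3(BJ)/def2-SVP to M06-2X/def2-TZVP//B3LYP-D3(BJ)/def2-SVP the barrier, counted from the reactant at its lowest located minimum, rises by 4.0 kcal/mol; both barriers are in electronic energy in the gas phase.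

Last comes the medium. What does a continuum around the molecule do to the number? The barrier, counted from the reactant at its lowest located minimum, moves by 0.8 kcal/mol on the way from the gas phase into a conductor-like polarizable continuum model of toluene, at B3LYP-D3(BJ)/def2-SVP, in electronic energy: the two values count as about the same. The barrier, counted from the reactant at its lowest located minimum, moves by 0.0 kcal/mol on the way from the gas phase into the SMD (solvation model based on density) continuum model of toluene, at B3LYP-D3(BJ)/def2-SVP, in electronic energy: the two values count as about the same. Now take the second solvent. The barrier, counted from the reactant at its lowest located minimum, rises by 1.4 kcal/mol on the way from the gas phase into a conductor-like polarizable continuum model of acetonitrile, at B3LYP-D3(BJ)/def2-SVP, in electronic energy. The barrier, counted from the reactant at its lowest located minimum, moves by 0.7 kcal/mol on the way from the gas phase into the SMD (solvation model based on density) continuum model of acetonitrile, at B3LYP-D3(BJ)/def2-SVP, in electronic energy: the two values count as about the same.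

Where does the step lead? The step has a reaction energy of -15.3 kcal/mol at ωB97M-V/def2-TZVP//B3LYP-D3(BJ)/def2-SVP in the gas phase, in electronic energy, between the minima at the two ends of the path. The step shows a reaction energy of -11.1 kcal/mol at B3LYP-D3(BJ)/def2-SVP in the gas phase, in electronic energy, between the minima at the two ends of the path.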